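In `c1ccc(O[C:4]([CH:7]=[C:8]=[O:3])=[O:5])cc1.C=C[CH:1]=[O:6]>>C=C[C@@H:1]1[O:5][C:4](Oc2ccccc2)=[CH:7][C:8](=[O:3])[O:6]1`, C4 is the carbonyl carbon of a phenyl ester: it carries the phenoxy group and a double bond to O5. Next to it stands C7, which bears one hydrogen and a double bond to C8. C8 in turn has a second double bond to O3, and this pair of double bonds at one carbon is the ketene unit. The other molecule is an aldehyde: C1 bears one hydrogen, a vinyl group and a double bond to O6. Read along the ketene ester, O5, C4, C7 and C8 form a chain of four atoms in which a double bond, a single bond and a double bond alternate. O5 and C8 are the two ends of this chain, and the aldehyde offers its two atoms C1 and O6 to bridge them. In the product O5 is bonded to C1 and O6 to C8, so the chain closes up. The product holds a six-membered ring of two oxygen atoms and four carbon atoms. C1 stands between the two ring oxygens and still carries its hydrogen and the vinyl group. C4 keeps the phenoxy group and is now doubly bonded to C7, while C8 stays doubly bonded to O3 and is singly bonded to C7 and O6. Two bonds form, and every atom of both molecules ends up in the product. How high is the barrier to this ring closure?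

No structure was relaxed in a solvent: each number there rests on single points at the gas-phase geometries and is set against the gas phase; energies are electronic, at B3LYP-D3(BJ)/def2-SVP, the barrier counted from the complex of the two partners; 0.5 kcal/mol or less counts as about the same. The calculation finds a barrier of 8.2 kcal/mol in the gas phase. The vinyl group on C1 and the phenoxy group on C4 are drawn unchanged on both sides of the reaction. In acetonitrile the conductor-like model lowers the barrier by 1.4 kcal/mol and SMD lowers it by 1.8 kcal/mol. In toluene the conductor-like model lowers the barrier by 0.8 kcal/mol and SMD lowers it by 0.8 kcal/mol. Of the two solvents in the conductor-like model, acetonitrile gives the lower barrier, by 0.6 kcal/mol. By charge is meant the IAO charge. The labelled atoms are C1 and O6 of the aldehyde group and O5, C4, C7, C8 and O3 of the ketene ester: O5-C1 and C8-O6 form, C4-C7 rises to a double bond, and O5-C4, C7-C8 and C1-O6 each drop to a single bond, while O3-C8 is drawn as a double bond on both sides. Signs aside, the labelled atoms bear about as much charge at the transition state as at the reactant end of the path. Of every 100 steps computed alike whose labelled atoms bear about as much charge, signs aside, at the transition state, acetonitrile in the conductor-like model lowers the barrier in 46, leaves it about the same in 36 and raises it in 18: this step is one of the 46 with the lower barrier; in SMD acetonitrile lowers this step's barrier.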